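`COCN1[CH2:6][CH:2]=[CH:5][CH2:3]1`

H6-C6 has to break, C3-H3 has to break, and H6-H3 has to form. Take nothing beyond that on trust, and start from the drawing: `COCN1[CH2:6][CH:2]=[CH:5][CH2:3]1>>COCn1[cH:6][cH:2][cH:5][cH:3]1.[H][H]`. The step drawn here, read from left to right, is a loss of dihydrogen from a five-membered ring (a 1,4-elimination across the ring).

What does the drawing itself demand? The reactant `COCN1[CH2:6][CH:2]=[CH:5][CH2:3]1` has a ring of five atoms: the nitrogen, C6, C2, C5 and C3. C6 and C3 are both bonded to the nitrogen, and C2 and C5 share the ring's double bond. H6 is bonded to C6 and H3 to C3, so the two hydrogens that must meet start on different ring carbons, with C2 and C5 between those carbons. The nitrogen also bears a methoxymethyl group, drawn alike on both sides. On the right stand `COCn1[cH:6][cH:2][cH:5][cH:3]1` and `[H][H]`. The same five atoms still make up the ring there. Drawn with localised bonds, C6-C2 rises to a double bond, C5-C3 rises to a double bond, and C2-C5 drops to a single bond.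

Numbers need their terms first. Unless something else is named, an energy here is an electronic energy at B3LYP-D3(BJ)/def2-SVP in the gas phase, and a barrier is counted from the minimum at the reactant end of the path. In the same way, bond orders are Wiberg bond orders in the IAO basis.

Bond by bond, then: what does the calculation find for H6-H3, H6-C6 and C3-H3 on the way up the barrier? 26% into the stretch of the path in which the bonds change, the electronic energy at B3LYP-D3(BJ)/def2-SVP in the gas phase stands at 43.7 kcal/mol above the minimum at the reactant end of the path; H6-H3 is 1.28 Å long (bond order 0.24), H6-C6 is 1.41 Å long (0.63), C3-H3 is 1.40 Å long (0.64).

And where on the path does the transition state lie? The transition state comes at 35% of the stretch of the path in which the bonds change. Judged by how far the bond changes have come, the transition state is central.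

How high does that saddle point stand, at the level of the geometry and at a second level? The calculation gives a barrier of 46.8 kcal/mol in electronic energy above the minimum at the reactant end of the path at B3LYP-D3(BJ)/def2-SVP in the gas phase. Right beside it stands a barrier of 49.0 kcal/mol in electronic energy above the minimum at the reactant end of the path at ωB97M-V/def2-TZVP//B3LYP-D3(BJ)/def2-SVP in the gas phase.

Do H6-C6 and C3-H3 really break in step, or does one of the two go first? Along the path H6-C6 and C3-H3 change together, and H6-C6 and C3-H3 are about equally far along at the transition state.

And does H6-H3 keep pace with both of them, or does it wait? Along the path H6-C6 and H6-H3 change together, and along the path C3-H3 and H6-H3 change together.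

Where along the stretch does each of the three bonds reach the midpoint of its change? H6-C6 reaches half of its change at 36% of the stretch of the path in which the bonds change, C3-H3 reaches half of its change at 37% of that stretch, and H6-H3 reaches half of its change at 41% of that stretch. The path has a single stage.

Past the barrier, what is left of H6-C6 and C3-H3, and what has become of H6-H3? 98% into the stretch of the path in which the bonds change, the electronic energy at B3LYP-D3(BJ)/def2-SVP in the gas phase stands at 15.5 kcal/mol above the minimum at the reactant end of the path; H6-H3 is 0.77 Å long (bond order 0.93), H6-C6 is 2.15 Å long (0.04), C3-H3 is 2.13 Å long (0.05). The point at 98% of that stretch is not the path's end: its energy stands 12.5 kcal/mol above the minimum at the product end of the path. The step has a reaction energy in electronic energy between the minima at the two ends of the path at B3LYP-D3(BJ)/def2-SVP in the gas phase that comes to 3.0 kcal/mol.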